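`CC(C)/[CH:1]=[S+:8]/[O-:4].C1CC1[CH:9]=[CH2:6]>>CC(C)[C@H:1]1[S:8][O:4][C@H:9](C2CC2)[CH2:6]1`

`CC(C)/[CH:1]=[S+:8]/[O-:4].Fc1cccc([CH:9]=[CH2:6])c1>>CC(C)[C@H:1]1[S:8][O:4][C@H:9](c2cccc(F)c2)[CH2:6]1`

The two reactions drawn here belong to one class: read from left to right, each is a 1,3-dipolar cycloaddition of a sulfine (a thiocarbonyl oxide) to an alkene.

What stays the same in both reactions is the sulfine and the way it adds. The sulfine carries an isopropyl group and a hydrogen on C1; C1 is double-bonded to S8, and S8 is bonded to O4, drawn with a positive charge on S8 and a negative charge on O4. The partner in each case is an alkene with one substituent: C6 is the bare methylene end, and C9 is the alkene carbon that holds a hydrogen and the group. Two bonds form, C1-C6 and O4-C9, the same two in both members. In the same step C1-S8 drops to a single bond and C6-C9 drops to a single bond.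

The one thing changed is the group on C9. In the cyclopropyl member it is a three-membered carbon ring. In the 3-fluorophenyl member it is a benzene ring with fluorine meta to the point of attachment. Either way the group sits directly on a reacting atom, C9, which takes the new bond to O4. Each product is a saturated five-membered ring running C1, S8, O4, C9, C6, with sulfur and oxygen side by side. The isopropyl group stays on C1, the changed group stays on C9, and C6 is a methylene between them. Both C1 and C9 are drawn with defined stereochemistry in the products.

Two barriers that lie 1.0 kcal/mol or less apart count as too close to call; electronic energy and the level B3LYP-D3(BJ)/def2-SVP hold for every barrier here; the geometries come from the gas phase for both media; either member's barrier starts from the separated molecules. Each member's transition state is the exo one; the endo paths are not compared here.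

In the gas phase the barrier is 7.7 kcal/mol for the cyclopropyl member and 6.1 kcal/mol for the 3-fluorophenyl member: the 3-fluorophenyl member has the lower one, by 1.6 kcal/mol.

For the cyclopropyl member the barrier in a conductor-like polarizable continuum model of toluene is 8.7 kcal/mol, for the 3-fluorophenyl member it is 6.8 kcal/mol; the gap is 1.9 kcal/mol, and the lower barrier is the 3-fluorophenyl member's.

From the gas phase to the conductor-like model of toluene the cyclopropyl member's barrier moves by +1.0 kcal/mol and the 3-fluorophenyl member's by +0.7 kcal/mol; the gap between the two, counted as the 3-fluorophenyl member's barrier less the cyclopropyl member's, changes from -1.6 kcal/mol to -1.9 kcal/mol, by 0.3 kcal/mol.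

With 436 pairs of 356 reactions of this class counted, by size, the median move is 1.2 kcal/mol for a barrier and 0.3 kcal/mol for a gap, and eight gaps of ten move by 0.6 kcal/mol or less; 297 of the pairs have a gap that is called in the gas phase: in the conductor-like model of toluene the order is kept in 272 of these, turned round in none and too close to call in 25; this pair is one of those counted.

Should a further pair of this class come up, the gap in the conductor-like model of toluene is usually found within 0.6 kcal/mol of the gap in the gas phase; the barriers themselves move at least twice as far: 1.2 kcal/mol in the median against 0.3 kcal/mol; what is counted is how the change of medium carries through a pair, not the error of the continuum model.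

For this pair the gap's move is 0.3 kcal/mol: within the 0.6 kcal/mol of eight in ten; the pair's order holds: the 3-fluorophenyl member has the lower barrier in the gas phase and in the conductor-like model of toluene.

How often such an estimate holds was counted on some computed cases of the class; for further cases it may hold less often.

Oxidised sulfur needs a larger basis than def2-SVP. B3LYP-D3(BJ)/def2-SVP puts the gas-phase barriers too low: on the same geometries ωB97M-V/def2-TZVP gives 18.8 kcal/mol for the cyclopropyl member and 17.6 kcal/mol for the 3-fluorophenyl member.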